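`CC(C)[C:4](/[CH:6]=[CH:1]\[CH:8]=[CH:7]\C)=[C:3]=O`

An isopropyl group sits on C4, next to the ketene carbon C3, and a methyl group sits on the chain end C7 in the reaction `CC(C)[C:4](/[CH:6]=[CH:1]\[CH:8]=[CH:7]\C)=[C:3]=O>>CC(C)[C:4]1=[CH:6][CH:1]=[CH:8][C@@H:7](C)[C:3]1=O`. The step drawn here, read from left to right, is a six-electron ring closure of a dienylketene to a cyclohexa-2,4-dienone. The reactant is an open chain of six carbon atoms, with C3, the central carbon of the ketene group, at one end and C7 at the other. In this chain the C6-C1 double bond is drawn cis and the C8-C7 double bond is drawn trans. The product is a cyclic ketone, its carbonyl group at C3. The new bond C3-C7 forms between the two chain ends and closes a ring of six carbon atoms. Nothing breaks outright: no pair of atoms bonded in the reactant is unbonded in the product. C3-C4 drops to a single bond, C6-C1 drops to a single bond and C8-C7 drops to a single bond. C4-C6 rises to a double bond, and C1-C8 rises to a double bond. Of the two atoms joined by the new bond, C3 bears no hydrogen and C7 bears one. On the product side C7 is a tetrahedral stereocentre, drawn as one configuration, and its methyl group stands on the ring next to the carbonyl group. The isopropyl group on C4 now stands on a ring alkene carbon bonded to the carbonyl carbon C3. Each reaction energy is the difference between the reactant and the product, each at its lowest located minimum: what the product side has, less what the reactant side has; energies, geometries and harmonic frequencies alike come from B3LYP-D3(BJ)/def2-SVP, gas phase; in this class one molecule becomes another; each species counts as an ideal gas at 1 atm, 298.15 K. The correction of this step is +4.1 kcal/mol: its reaction energy is -27.2 kcal/mol in electronic energy and -23.1 kcal/mol in free energy. Zero-point energy and thermal enthalpy give +1.3 kcal/mol of the correction, the entropy term +2.8 kcal/mol. Class aside, over 14,077 computed steps in which one molecule becomes another, none larger than 26 non-hydrogen atoms, the middle one of the corrections is 0.0 kcal/mol; four in five stay between -1.7 kcal/mol and +2.8 kcal/mol; for a step whose class is not counted, that gives: the electronic reaction energy as it stands, margin 2.8 kcal/mol. Counting this class alone, 127 steps give a median correction of +3.4 kcal/mol, four in five between +2.6 kcal/mol and +4.3 kcal/mol; this step lies inside that range. With the class known, add 3.4 kcal/mol to a further step's electronic reaction energy to get the one in free energy, with a margin of 0.9 kcal/mol, as far as that range reaches from the median; it is the correction's spread that the margin measures: how accurate the reaction energy is at this level is another matter. Worked on this step, the rule by the count of molecules keeps -27.2 kcal/mol; computed: -23.1 kcal/mol; 4.1 kcal/mol apart, outside the count's margin of 2.8 kcal/mol. With the class known, -27.2 kcal/mol plus 3.4 kcal/mol comes to -23.8 kcal/mol, which leaves 0.7 kcal/mol to the computed -23.1 kcal/mol, inside the class's margin of 0.9 kcal/mol; of the two the class's rule lands nearer.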